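`C[S:9]Cc1ccc(F)cc1.C=C[CH2:1][Br:2]`

Sulfur S9 carries two carbon groups, a methyl group and a benzyl group whose ring bears a fluorine in the para position. In the other molecule, C1 is a methylene carbon that bears bromine Br2 and a vinyl group. The reaction as drawn is `C[S:9]Cc1ccc(F)cc1.C=C[CH2:1][Br:2]>>C=C[CH2:1][S@@+:9](C)Cc1ccc(F)cc1.[Br-:2]`. The step drawn here, read from left to right, is a bimolecular alkylation of a sulfide by an alkyl halide to a sulfonium salt. The S9-C1 bond forms and the C1-Br2 bond breaks, which leaves sulfur with three carbon groups and a positive charge, and bromine as bromide.

How hard should this step be, judged from the structures alone? The forecaster reasoned that the vinyl group next to C1 would delocalize the electron density gathering at the transition state. It reasoned that bromide would be a good leaving group, since the anion would spread its charge over a large, polarizable atom. The forecaster judged that the methyl and benzyl groups on sulfur would hardly get in the way of the attack. The forecaster assumed that the distant fluorine would only slightly weaken sulfur as a nucleophile. Against a simple saturated alkyl bromide, the barrier should then be lowered.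

Where should the step end? The forecaster reasoned that the sulfur-carbon bond formed would be stronger than the carbon-bromine bond broken. It argued that creating two separated ions would cost energy that the medium would only partly repay. The products were expected to lie below the separated reactants.

How high is the climb? The level is ωB97M-V/def2-TZVP//B3LYP-D3(BJ)/ma-def2-SVP (with p functions on hydrogen) in a conductor-like polarizable continuum model of acetonitrile and the energies are given in electronic energy, unless something else is named; a barrier is counted from the separated molecules; the geometries were optimised in that medium too. For this step the calculation finds a barrier of 14.7 kcal/mol in electronic energy above the separated molecules at ωB97M-V/def2-TZVP//B3LYP-D3(BJ)/ma-def2-SVP (with p functions on hydrogen) in a conductor-like polarizable continuum model of acetonitrile. As to the height of the climb, the blind forecast of 17.0 kcal/mol for the barrier in electronic energy above the separated molecules at ωB97M-V/def2-TZVP//B3LYP-D3(BJ)/ma-def2-SVP (with p functions on hydrogen) in a conductor-like polarizable continuum model of acetonitrile came out 2.3 kcal/mol too high.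

What becomes of that number when the kind of energy changes? Zero-point energy comes first, with a barrier of 15.0 kcal/mol in electronic energy with zero-point energy above the separated molecules at ωB97M-V/def2-TZVP//B3LYP-D3(BJ)/ma-def2-SVP (with p functions on hydrogen) in a conductor-like polarizable continuum model of acetonitrile. Enthalpy comes next, as a barrier of 15.3 kcal/mol in enthalpy above the separated molecules at ωB97M-V/def2-TZVP//B3LYP-D3(BJ)/ma-def2-SVP (with p functions on hydrogen) in a conductor-like polarizable continuum model of acetonitrile. The free energy of activation is the difference in free energy between the saddle point and the starting species, the quantity that enters the rate of a step. The harmonic treatment of all modes yields a barrier of 25.8 kcal/mol in free energy (harmonic, 1 atm) above the separated molecules at ωB97M-V/def2-TZVP//B3LYP-D3(BJ)/ma-def2-SVP (with p functions on hydrogen) in a conductor-like polarizable continuum model of acetonitrile. The low modes after Grimme bring a barrier of 27.6 kcal/mol in free energy (low modes after Grimme, 1 atm) above the separated molecules at ωB97M-V/def2-TZVP//B3LYP-D3(BJ)/ma-def2-SVP (with p functions on hydrogen) in a conductor-like polarizable continuum model of acetonitrile. The change of standard state gives a barrier of 23.9 kcal/mol in free energy (harmonic, 1 M) above the separated molecules at ωB97M-V/def2-TZVP//B3LYP-D3(BJ)/ma-def2-SVP (with p functions on hydrogen) in a conductor-like polarizable continuum model of acetonitrile. With the low modes after Grimme, that standard state gives a barrier of 25.7 kcal/mol in free energy (low modes after Grimme, 1 M) above the separated molecules at ωB97M-V/def2-TZVP//B3LYP-D3(BJ)/ma-def2-SVP (with p functions on hydrogen) in a conductor-like polarizable continuum model of acetonitrile.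

From where is the climb counted? The two molecules also form a complex, a minimum at the reactant end of the path, and that minimum is a starting point of its own. Counted from this complex, the calculation has a barrier of 17.4 kcal/mol in electronic energy above the complex of the two partners at ωB97M-V/def2-TZVP//B3LYP-D3(BJ)/ma-def2-SVP (with p functions on hydrogen) in a conductor-like polarizable continuum model of acetonitrile. The harmonic free energy from the same zero comes to a barrier of 19.1 kcal/mol in free energy (harmonic, 1 M) above the complex of the two partners at ωB97M-V/def2-TZVP//B3LYP-D3(BJ)/ma-def2-SVP (with p functions on hydrogen) in a conductor-like polarizable continuum model of acetonitrile. The distance between the two zeros has a figure of its own. Counted from the complex of the two partners the barrier in electronic energy at B3LYP-D3(BJ)/ma-def2-SVP (with p functions on hydrogen) in a conductor-like polarizable continuum model of acetonitrile is 3.9 kcal/mol higher than counted from the separated molecules. One caution: in a basis of this size each partner borrows the other's basis functions once the two are close, which lowers the complex and the transition state by a few kcal/mol against the separated molecules (basis-set superposition).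

Where does the step lead? The sulfonium cation and bromide stand at its end. The path has a -10.6 kcal/mol reaction energy in electronic energy between the minima at the two ends of the path at ωB97M-V/def2-TZVP//B3LYP-D3(BJ)/ma-def2-SVP (with p functions on hydrogen) in a conductor-like polarizable continuum model of acetonitrile. The step shows a -10.5 kcal/mol reaction energy in electronic energy between the minima at the two ends of the path at B3LYP-D3(BJ)/ma-def2-SVP (with p functions on hydrogen) in a conductor-like polarizable continuum model of acetonitrile. The two sides have a -6.3 kcal/mol reaction energy in electronic energy between the separate, relaxed molecules of the two sides at ωB97M-V/def2-TZVP//B3LYP-D3(BJ)/ma-def2-SVP (with p functions on hydrogen) in a conductor-like polarizable continuum model of acetonitrile. The blind forecast of -7.0 kcal/mol for the reaction energy in electronic energy between the separate, relaxed molecules of the two sides at ωB97M-V/def2-TZVP//B3LYP-D3(BJ)/ma-def2-SVP (with p functions on hydrogen) in a conductor-like polarizable continuum model of acetonitrile came out 0.7 kcal/mol too low, which counts as a hit.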